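`[NH2:9][NH:3][CH3:8]`

Notes to self on the ring in which everything happens: at the saddle point the reacting atoms form a ring of five, namely H9, N9, N3, C8 and H8. Written out, the step is `[NH2:9][NH:3][CH3:8]>>[H]/[N:9]=[NH+:3]\[CH2-:8].[H][H]`. The reactant `[CH3:8][NH:3][NH2:9]` carries a methyl group on N3 and a terminal amino group at N9. One hydrogen leaves from each end of the chain of three heavy atoms. N9-H9 breaks, C8-H8 breaks, and H9-H8 forms, so the two hydrogens depart as `[H][H]`. What stays is `[H]/[N:9]=[NH+:3]\[CH2-:8]`, drawn with a formal positive charge on N3 and a formal negative charge on C8. In the drawing N3-N9 rises to a double bond. Nothing else in the skeleton is touched, and the hydrogen on N3 stays where it is.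

Before any energy, the convention, so I do not mix things up later: barriers are counted from the minimum at the reactant end of the path; unless something else is named they are given in electronic energy, in the gas phase, at B3LYP-D3(BJ)/def2-SVP. The saddle point and the minima on both sides were optimised there, and every other level is a single point on those structures.

Questions I want answered. How much does the barrier move when only the level changes? Which way does each change go? What is the reaction energy at each of them?

Shifts to begin with, keeping the small basis set and then going to the two levels with the other basis set. Taking the dispersion term out of the name, going from B3LYP-D3(BJ)/def2-SVP to B3LYP/def2-SVP//B3LYP-D3(BJ)/def2-SVP, in electronic energy in the gas phase, raises the barrier, counted from the minimum at the reactant end of the path, by 1.4 kcal/mol. Next, going from B3LYP-D3(BJ)/def2-SVP to M06-2X/def2-TZVP//B3LYP-D3(BJ)/def2-SVP, in electronic energy in the gas phase, raises the barrier, counted from the minimum at the reactant end of the path, by 8.7 kcal/mol. For the remaining level, going from B3LYP-D3(BJ)/def2-SVP to ωB97M-V/def2-TZVP//B3LYP-D3(BJ)/def2-SVP, in electronic energy in the gas phase, raises the barrier, counted from the minimum at the reactant end of the path, by 7.3 kcal/mol.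

Now the heights themselves, same order. The calculation gives a barrier of 61.0 kcal/mol in electronic energy above the minimum at the reactant end of the path at B3LYP-D3(BJ)/def2-SVP in the gas phase. The next entry is a barrier of 62.4 kcal/mol in electronic energy above the minimum at the reactant end of the path at B3LYP/def2-SVP//B3LYP-D3(BJ)/def2-SVP in the gas phase. Then the calculation gives a barrier of 69.7 kcal/mol in electronic energy above the minimum at the reactant end of the path at M06-2X/def2-TZVP//B3LYP-D3(BJ)/def2-SVP in the gas phase. The list closes with a barrier of 68.3 kcal/mol in electronic energy above the minimum at the reactant end of the path at ωB97M-V/def2-TZVP//B3LYP-D3(BJ)/def2-SVP in the gas phase.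

Reaction energies, kept apart from the barriers and again in the same order. At the geometry's own level the calculation gives a reaction energy in electronic energy between the minima at the two ends of the path at B3LYP-D3(BJ)/def2-SVP in the gas phase that comes to 42.6 kcal/mol. Next comes a reaction energy in electronic energy between the minima at the two ends of the path at B3LYP/def2-SVP//B3LYP-D3(BJ)/def2-SVP in the gas phase that comes to 42.6 kcal/mol. Then there is a reaction energy in electronic energy between the minima at the two ends of the path at M06-2X/def2-TZVP//B3LYP-D3(BJ)/def2-SVP in the gas phase that comes to 47.3 kcal/mol. For the remaining level the calculation gives a reaction energy in electronic energy between the minima at the two ends of the path at ωB97M-V/def2-TZVP//B3LYP-D3(BJ)/def2-SVP in the gas phase that comes to 48.4 kcal/mol.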